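The ring of atoms in which the bonds change at the saddle point of `C=[C:1](C[NH:2][CH:3]=O)[O:8]N>>C=[C:1]1C[NH:2]1.N[O:8][CH:3]=O` has four members: C1, N2, C3 and O8. The steps classed with this one are steps that start from one molecule, taken from two public data sets and computed anew; they share one pattern of bonds with it: a carbon-nitrogen bond forms, a carbon-oxygen bond forms, a carbon-nitrogen bond breaks and a carbon-oxygen bond breaks. Membership goes by the changing bonds and by which of them share an atom, not by what else the molecule bears; the largest member has 9 non-hydrogen atoms. The reactant is one open-chain molecule. C1 is an alkene carbon: it carries a terminal methylene group through its double bond, a second methylene group that links it to N2, and O8 through a single bond. O8 joins C1 to an amino group by an oxygen-nitrogen single bond. N2 is the nitrogen of a formamide unit and bears one hydrogen, the linking methylene group and C3. C3 is the formyl carbon, with one hydrogen and a doubly bonded oxygen beside N2. C1 exchanges O8 for N2, and C3 exchanges N2 for O8: C1-O8 breaks and N2-C3 breaks, while N2-C1 forms and C3-O8 forms. Two molecules result. In one, a new three-membered ring of C1, a methylene carbon and N2 carries the terminal methylene group on C1, and N2 bears one hydrogen. In the other, O8 links the amino group to C3, which bears one hydrogen and the doubly bonded oxygen: this molecule is the formate ester on the oxygen of hydroxylamine. In this class one molecule passes through the saddle point; its barriers here are measured from the minimum at the reactant end of the path, at B3LYP-D3(BJ)/def2-SVP, on that level's own geometries and harmonic frequencies, the gas ideal at 1 atm, 298.15 K. To the electronic barrier are added the changes in zero-point energy and thermal enthalpy and the entropy term, which is minus the temperature times the change in entropy. The electronic barrier of this step, 92.1 kcal/mol, becomes 91.4 kcal/mol in free energy: the correction amounts to -0.7 kcal/mol. Counted over 104 of the class's steps, the correction has a median of -4.1 kcal/mol; the middle four fifths reach from -5.5 kcal/mol to -2.4 kcal/mol; the step told here lies over that range. A margin of 1.7 kcal/mol around the electronic barrier less 4.1 kcal/mol took in at least four in five of these steps: keep it for a further step. The rule's answer for this step is 88.0 kcal/mol, the calculated barrier 91.4 kcal/mol; they part by 3.4 kcal/mol: outside the margin.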